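`C[C:5]#[N+:6][N-:3]/[C:9](C)=[N:2]/C1CCCC1`

Methyl groups sit on C5 and on C9, and a cyclopentyl group sits on N2, in the structures of `C[C:5]#[N+:6][N-:3]/[C:9](C)=[N:2]/C1CCCC1>>C[c:5]1[n:6][n:3][c:9](C)[n:2]1C1CCCC1`. The step drawn here, read from left to right, is a ring closure of an N-imidoyl nitrile imine to a 4H-1,2,4-triazole. The reactant `C[C:5]#[N+:6][N-:3]/[C:9](C)=[N:2]/C1CCCC1` is an open chain whose atoms are linked in the sequence C5, N6, N3, C9, N2, with C5 and N2 at its two ends. C5 is joined to N6 by a triple bond, N6 carries a formal positive charge, N3 carries a formal negative charge, and C9 is joined to N2 by a double bond. The product `C[c:5]1[n:6][n:3][c:9](C)[n:2]1C1CCCC1` is a five-membered ring of three nitrogen atoms and two carbon atoms, and no atom in it bears a formal charge. The new bond is C5-N2, which closes the ring between the two ends of the chain. No bond between any pair of atoms breaks as drawn; the other changes are changes of bond order. Drawn with localised bonds, the product has a double bond at C5-N6, where the reactant has a triple bond. In the same drawing, N3-C9 rises to a double bond and C9-N2 drops to a single bond. The formal charges on N6 and N3 are gone on the product side. Energies, geometries and harmonic frequencies alike come from B3LYP-D3(BJ)/def2-SVP, gas phase; both reaction energies are differences between the reactant and the product, each at its lowest located minimum, product side less reactant side; in this class one molecule becomes another; each species counts as an ideal gas at 1 atm, 298.15 K. The correction of this step is +7.0 kcal/mol: its reaction energy is -55.6 kcal/mol in electronic energy and -48.6 kcal/mol in free energy. Zero-point energy and thermal enthalpy give +1.7 kcal/mol of the correction, the entropy term +5.3 kcal/mol. Over all 14,077 computed steps in which one molecule becomes another, whatever their class, none larger than 26 non-hydrogen atoms, the median correction is 0.0 kcal/mol, four in five from -1.7 kcal/mol to +2.8 kcal/mol; without a class to go by, the estimate is the electronic reaction energy itself, give or take 2.8 kcal/mol. Counting this class alone, 33 steps give a median correction of +4.6 kcal/mol, four in five between +4.1 kcal/mol and +6.1 kcal/mol; this step lies over that range. Knowing the class sharpens the estimate: add 4.6 kcal/mol to the electronic reaction energy of a further step to reach the one in free energy, margin 1.5 kcal/mol, as far as that range reaches from the median; what the margin covers is the correction's spread, not the error of a reaction energy. Worked on this step, the rule by the count of molecules keeps -55.6 kcal/mol; computed: -48.6 kcal/mol; 7.0 kcal/mol apart, outside the count's margin of 2.8 kcal/mol. The class's rule yields -55.6 kcal/mol plus 4.6 kcal/mol, that is -51.0 kcal/mol, and leaves 2.4 kcal/mol to the computed -48.6 kcal/mol: outside the class's margin of 1.5 kcal/mol; on this step the class's rule is the closer of the two.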